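Same starting structures, two ways to go. I have the terminal alkyne `Fc1ccc(C[C:9]#[CH:4])cc1` and the sulfur partner `C[S:6][OH:2]`. The alkyne has two carbons to offer. C4 is the end carbon and carries its own hydrogen. C9 is the inner carbon and carries the fluorobenzyl group. On the other side, S6 holds a methyl group and O2, and H2 sits on O2.

One way is drawn as `Fc1ccc(C[C:9]#[CH:4])cc1.C[S:6][OH:2]>>C[S@:6](/[CH:4]=[CH:9]/Cc1ccc(F)cc1)=[O:2]`. I read it bond by bond. C4-S6 forms, C9-H2 forms, O2-H2 breaks. Sulfur ends on the end carbon, and the product is `C[S@@:6](=[O:2])/[CH:4]=[CH:9]/Cc1ccc(F)cc1`. This is the sulfur at less substituted carbon path. I call it the C4 path.

The other way is drawn as `Fc1ccc(C[C:9]#[CH:4])cc1.C[S:6][OH:2]>>C[S@@:6]([C:9](Cc1ccc(F)cc1)=[CH2:4])=[O:2]`. The partners on the alkyne are swapped. C9-S6 forms, C4-H2 forms, O2-H2 breaks. Sulfur ends on the inner carbon, and the product `[CH2:4]=[C:9](Cc1ccc(F)cc1)[S@:6](C)=[O:2]` has a methylene end. This is the sulfur at more substituted carbon path. I call it the C9 path.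

Each path is one reaction step in which two bonds form and one breaks. In both products S6 has three neighbours, with O2 drawn double to it. The carbon pair is drawn triple on the left and double on the right, on both paths. So the two products are isomers, and only the placing of sulfur and H2 differs.

That leaves my questions. How high is each barrier? Where along the path does each transition state sit? How do the two bonds at H2 compare there? Which charges do C4 and C9 carry? Do the two products differ in reaction energy?

I need my yardsticks before I follow the paths. By bond order is meant the Wiberg bond order in the IAO basis, by charge the IAO charge, at B3LYP-D3(BJ)/def2-SVP. I take the place on the path now: the transition state is central in both paths.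

I follow the C4 path to its transition state. H2 is on its way from O2 to C9. How do those two bonds compare? At the transition state of the sulfur at less substituted carbon path, O2-H2 and C9-H2 are about equally far along.

Now the C9 path. Here H2 is on its way from O2 to C4. I ask the same thing. At the transition state of the sulfur at more substituted carbon path, O2-H2 and C4-H2 are about equally far along.

Now I need the energies. Unless something else is named, barriers are counted from the separated molecules and given in electronic energy, in the gas phase, at ωB97M-V/def2-TZVP//B3LYP-D3(BJ)/def2-SVP. I put the two transition states side by side. Going from the sulfur at more substituted carbon path to the sulfur at less substituted carbon path raises the barrier in electronic energy above the separated molecules at ωB97M-V/def2-TZVP//B3LYP-D3(BJ)/def2-SVP in the gas phase by 5.6 kcal/mol, from 10.0 kcal/mol to 15.6 kcal/mol. Between the two, the sulfur at more substituted carbon path is favoured over the sulfur at less substituted carbon path, of the paths computed.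

What sets the two transition states apart? I start with what they share. The two paths are about the same in the mean share of their change in bond order that the three forming and breaking bonds have made, the charge on S6, the charge on O2, the charge on H2 and the synchronicity, all at the transition state.

I turn to what differs, the two alkyne carbons. On the C4 path, sulfur goes to C4 and H2 goes to C9. That transition state carries -0.22 e on C4 at the transition state of the sulfur at less substituted carbon path, beside -0.17 e on C9.

On the C9 path the two carbons trade partners. That transition state carries -0.36 e on C4 at the transition state of the sulfur at more substituted carbon path, beside -0.03 e on C9.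

Then the two ends of the paths, the isomeric products. The reaction energy in electronic energy between the separate, relaxed molecules of the two sides at ωB97M-V/def2-TZVP//B3LYP-D3(BJ)/def2-SVP in the gas phase on the sulfur at more substituted carbon path, -32.6 kcal/mol, and that on the sulfur at less substituted carbon path, -32.5 kcal/mol, are about the same.

One comparison remains, at the level used for the geometries. There, the barrier in electronic energy above the separated molecules at B3LYP-D3(BJ)/def2-SVP in the gas phase on the sulfur at more substituted carbon path, 3.7 kcal/mol, is lower than that on the sulfur at less substituted carbon path, 8.8 kcal/mol.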